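A: The groups around the reacting atoms can be read off the drawing: `C1(/[C@H]2[C@H](c3ccc(Cl)cc3)CC[N:8](C2)C1)=N\OC(C)(C)C.C[CH2:7][Br:5]>>CC(C)(C)O/N=C1\C[N@+:8]2([CH2:7]C)CC[C@@H](c3ccc(Cl)cc3)[C@H]1C2.[Br-:5]`. N8 is a ring nitrogen of a bicyclic skeleton, bonded to three carbons and carrying no hydrogen. One carbon away from it stands the ring carbon double-bonded to the nitrogen that bears the tert-butoxy oxygen. A para-chlorophenyl group sits elsewhere on the skeleton. C7 carries a methyl group and Br5.

B: Which bonds change?

A: N8-C7 forms and C7-Br5 breaks. In the product N8 is bonded to four carbons and has a positive formal charge, and Br5 stands apart as bromide.

B: What class of step is that?

A: As drawn, the step is a displacement of halide from an alkyl halide by a tertiary amine.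

B: How high is the saddle point, and does one number say it?

A: For the numbers, counting starts at the isolated molecules, with gas-phase electronic energy, unless noted. OrbMol v2 (a neural network potential) yielded the energies and structures. This step has a barrier that comes to 23.5 kcal/mol in electronic energy above the separate molecules. One initial conformer underlies the barrier.

B: That is the bare electronic energy. What happens to it in free energy?

A: In free energy (low modes after Grimme, 298 K, 1 atm), the barrier from the separated molecules stands 13.3 kcal/mol higher than in electronic energy. The step then stands at a barrier that comes to 36.8 kcal/mol in free energy above the isolated molecules.

B: How are the soft vibrations handled there?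

A: Each vibration's entropy is placed between that of a harmonic oscillator and that of a free rotor, closer to the rotor the softer the vibration, while zero-point energy and enthalpy stay harmonic.

B: The two partners can also meet before they react. Does that change the count?

A: The saddle point also carries a barrier that comes to 26.8 kcal/mol in electronic energy above the two partners' complex. The electronic barrier is 3.3 kcal/mol higher from the partners' complex than from the separated molecules. In free energy the same saddle point has a barrier that comes to 29.2 kcal/mol in free energy above the complex of the two partners. The potential imitates ωB97M-V in def2-TZVPD.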